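Start with what the forecaster could see: the structures, the bonds that change, the level of theory, the medium and the question asked. It saw nothing of the calculation, so it had no energy, no length and no charge to work from. You get the same starting point, so look at the same drawing with me.

Here is the step as drawn: `N#Cc1cccc([CH2:1][OH:6])c1.C1C[C:5](=[O:3])C1>>N#Cc1cccc([CH:1]=[O:6])c1.C1C[CH:5]([OH:3])C1`.

The step drawn here, read from left to right, is an uncatalysed transfer of two hydrogens from an alcohol to a carbonyl group.

Partner A is `N#Cc1cccc([CH2:1][OH:6])c1`, which bears C1, O6, H6 and H1, and partner B is `[O:3]=[C:5]1CCC1`, which bears O3 and C5.

What can you read off the structures? C1 carries the aromatic ring, O6 and H1, and the cyano group sits on that ring. C5 is the carbonyl carbon of partner B, and it lies in a four-membered ring. Which bonds must change? H1-C5 and H6-O3 form, while H1-C1 and O6-H6 break. On the drawing, C1-O6 rises to a double bond and C5-O3 drops to a single bond. So one hydrogen travels from carbon to carbon, and the other travels from oxygen to oxygen.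

What would somebody reason from that alone? The forecaster reasoned that nothing ionic would assist the step. Both hydrogens should be in flight at once, and C5 should pyramidalize in the same motion that makes C1 carbonyl-like. The forecaster judged such a double transfer to be intrinsically costly. The cyano group should pull electron density from C1 and slightly disfavor the loss of hydride. The aromatic ring should still stabilize the developing carbonyl at C1 through conjugation. The four-membered ring was thought to make C5 unusually electrophilic, and that should lower the barrier. Any estimate would have to balance that help against the cost of the double transfer. And the bonds in flight? H6 should sit roughly midway between O6 and O3, and H1 should be stretched from C1. The forecaster assumed that the two transfers were coupled, so the transition state should be central.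

Now put the forecast aside and turn to the calculation. A word on terms comes first: here the level is ωB97M-V/def2-TZVP//B3LYP-D3(BJ)/def2-SVP in the gas phase, energies are told in free energy (low modes after Grimme, 1 M) and a barrier is measured from the complex of the two partners, save where something else is named.

How high is the climb? The calculation gives a 36.0 kcal/mol barrier above the complex of the two partners, in free energy (low modes after Grimme, 1 M) at ωB97M-V/def2-TZVP//B3LYP-D3(BJ)/def2-SVP in the gas phase.

The blind forecast of 38.0 kcal/mol for the barrier in free energy (low modes after Grimme, 1 M) above the complex of the two partners at ωB97M-V/def2-TZVP//B3LYP-D3(BJ)/def2-SVP in the gas phase came out 2.0 kcal/mol too high, which counts as a hit.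

Next comes a 6.5 kcal/mol reaction energy between the minima at the two ends of the path, in free energy (low modes after Grimme, 1 M) at ωB97M-V/def2-TZVP//B3LYP-D3(BJ)/def2-SVP in the gas phase.

The path runs in one stage.

What does the transition state look like? Let us go through it bond by bond, and you can take the oxygen side to begin with. The path opens with O6-H6 at 0.97 Å at the reactant end of the path. The optimised structure then has O6-H6 at 1.19 Å at the transition state and H6-O3 at 1.19 Å.

The forecast of 1.20 Å for H6-O3 came out 0.01 Å too long, which counts as a hit.

This side closes with H6-O3 at 0.97 Å at the product end of the path.

Now cross over to the carbon side and follow the other hydrogen. The path opens here with H1-C1 at 1.11 Å at the reactant end of the path. The optimised structure then has H1-C5 at 1.33 Å at the transition state and H1-C1 at 1.35 Å.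

The forecast of 1.35 Å for H1-C1 came out exactly right, which counts as a hit.

This side closes with H1-C5 at 1.11 Å at the product end of the path.

Where does the charge go? We need one more definition for that: by bond order is meant the Wiberg bond order in the IAO basis, by charge the IAO charge, at B3LYP-D3(BJ)/def2-SVP. Look at the two carbons in turn. Partner A shows C1 with a charge of -0.03 e at the reactant end of the path and C1 with a charge of 0.13 e at the transition state. Partner B shows C5 with a charge of 0.41 e at the reactant end of the path and C5 with a charge of 0.27 e at the transition state. Counted over each whole molecule, partner A has given up 0.18 e of charge at the transition state, and partner B has taken up 0.18 e of charge at the transition state.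

How far have the bonds come? Compare the two forming bonds, and then the two breaking ones.

The bond order of H1-C5 at the transition state, 0.46, and that of H6-O3, 0.44, are about the same.

The bond order of H1-C1 at the transition state, 0.46, and that of O6-H6, 0.44, are about the same.

The two carbon-oxygen bonds show a bond order of 1.30 for C1-O6 at the transition state and a bond order of 1.32 for C5-O3.

Now put the four transferring bonds on a scale of progress. On the carbon side, H1-C5 has made 49% of its change in bond order, and H1-C1 has made 51% of its change in bond order. On the oxygen side, H6-O3 has made 51% of its change in bond order, and O6-H6 has made 50% of its change in bond order.

On average the four forming and breaking bonds stand at 50% of their change in bond order.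

The blind forecast that the transition state would be central holds: the transition state is central.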